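The question is how high the barrier of the step `[Cl:2][C:9][Cl:6].CC(C)(Cl)[C:8]#[CH:1]>>CC(C)(Cl)[C:8]1=[CH:1][C:9]1([Cl:2])[Cl:6]` stands in each kind of energy that can be quoted for it.

C9 bears two chlorine atoms, Cl2 and Cl6, and nothing else. C1 is the terminal carbon of the triple bond and carries one hydrogen. C8 is the other end of that triple bond, and next to it stands a saturated carbon with two methyl groups and a chlorine atom. Two bonds form, C9-C1 and C9-C8. The product holds a three-membered ring. C1-C8 is drawn triple on the left and double on the right.

As drawn, from left to right, this step is an addition of a singlet carbene to an alkyne (a cyclopropene forms).

The forecaster reasoned that the two chlorine atoms would stabilise the free carbene through their lone pairs. It expected part of that stabilisation to be given up on the way to the transition state. The forecaster judged the alkyne a poorer partner than an alkene, with its pi bonds more tightly held. The forecaster thought that the chlorine-bearing carbon next to C8 would slightly reduce the nucleophilicity of the alkyne. The forecaster concluded that the barrier would stand above those of carbene additions to electron-rich alkenes. For the energy of reaction, two new sigma bonds in place of one pi bond should release a great deal, but the new ring and the lost chlorine stabilisation should claw back a large part.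

Energies are given in electronic energy at ωB97M-V/def2-TZVP//B3LYP-D3(BJ)/def2-SVP in the gas phase and a barrier is counted from the separated molecules, unless something else is named. The calculation gives a barrier of 3.0 kcal/mol in electronic energy above the separated molecules at ωB97M-V/def2-TZVP//B3LYP-D3(BJ)/def2-SVP in the gas phase. On this barrier, the blind forecast of 10.0 kcal/mol for the barrier in electronic energy above the separated molecules at ωB97M-V/def2-TZVP//B3LYP-D3(BJ)/def2-SVP in the gas phase proved 7.0 kcal/mol too high.

The bare electronic energy is the starting point for the other kinds of energy. The first correction, zero-point energy, brings a barrier of 3.5 kcal/mol in electronic energy with zero-point energy above the separated molecules at ωB97M-V/def2-TZVP//B3LYP-D3(BJ)/def2-SVP in the gas phase. Enthalpy comes next, with a barrier of 3.4 kcal/mol in enthalpy above the separated molecules at ωB97M-V/def2-TZVP//B3LYP-D3(BJ)/def2-SVP in the gas phase.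

The free energy of activation is the difference in Gibbs free energy between the saddle point and the reactants in their standard state, the quantity that enters a rate expression. The harmonic treatment yields a barrier of 14.7 kcal/mol in free energy (harmonic, 1 atm) above the separated molecules at ωB97M-V/def2-TZVP//B3LYP-D3(BJ)/def2-SVP in the gas phase. The treatment of the low modes comes in with a barrier of 15.7 kcal/mol in free energy (low modes after Grimme, 1 atm) above the separated molecules at ωB97M-V/def2-TZVP//B3LYP-D3(BJ)/def2-SVP in the gas phase. A switch of standard state in the harmonic treatment yields a barrier of 12.9 kcal/mol in free energy (harmonic, 1 M) above the separated molecules at ωB97M-V/def2-TZVP//B3LYP-D3(BJ)/def2-SVP in the gas phase. The same switch for the low-mode treatment arrives at a barrier of 13.8 kcal/mol in free energy (low modes after Grimme, 1 M) above the separated molecules at ωB97M-V/def2-TZVP//B3LYP-D3(BJ)/def2-SVP in the gas phase.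

That leaves the question of where the step leads. The path has a reaction energy that comes to -65.3 kcal/mol in electronic energy between the minima at the two ends of the path at ωB97M-V/def2-TZVP//B3LYP-D3(BJ)/def2-SVP in the gas phase. The geometry level has a reaction energy that comes to -69.0 kcal/mol in electronic energy between the minima at the two ends of the path at B3LYP-D3(BJ)/def2-SVP in the gas phase. The separated species have a reaction energy that comes to -69.0 kcal/mol in electronic energy between the separate, relaxed molecules of the two sides at ωB97M-V/def2-TZVP//B3LYP-D3(BJ)/def2-SVP in the gas phase. The blind forecast of -45.0 kcal/mol for the reaction energy in electronic energy between the separate, relaxed molecules of the two sides at ωB97M-V/def2-TZVP//B3LYP-D3(BJ)/def2-SVP in the gas phase proved 24.0 kcal/mol too high.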